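Which bonds have to be made and broken in `Clc1ccc([C:3]#[N+:7][S-:5])cc1.C1CC1[C:2]#[CH:8]>>Clc1ccc(-[c:3]2[n:7][s:5][cH:8][c:2]2C2CC2)cc1`? As drawn, from left to right, this step is a 1,3-dipolar cycloaddition of a nitrile sulfide to an alkyne.

Two bonds have to be made: C3-C2 and S5-C8. As drawn, neither molecule has a bond that breaks outright. C3-N7 and C2-C8 are the two bonds that change in order: each is drawn triple on the left, and each stands as a ring bond on the right.

What does the first molecule bring? The nitrile sulfide `Clc1ccc([C:3]#[N+:7][S-:5])cc1` offers a chain of three reacting atoms: C3, N7 and S5. C3 is triple-bonded to N7, and N7 is bonded to the terminal S5. The formal positive charge stands on N7, and the formal negative charge stands on S5.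

What sits on that chain beyond the reacting atoms? C3 bears a six-membered benzene ring, with a chlorine atom on the ring carbon opposite the point of attachment. S5 bears nothing apart from N7.

What does the second molecule bring? The alkyne `C1CC1[C:2]#[CH:8]` offers two reacting atoms, C2 and C8, joined by a triple bond. C2 bears a cyclopropyl group, a three-membered ring of carbon atoms. C8 is the terminal carbon and bears one hydrogen.

Which end of one molecule meets which end of the other? The carbon with the benzene ring meets the carbon with the cyclopropyl group, and the sulfur end meets the carbon with the hydrogen.

What is new in the product `Clc1ccc(-[c:3]2[n:7][s:5][cH:8][c:2]2C2CC2)cc1`? It has a five-membered ring of C3, N7, S5, C8 and C2, and the two formal charges are gone.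

Barriers from the separated molecules, in electronic energy, in the gas phase, on geometries optimised at B3LYP-D3(BJ)/def2-SVP. Between B3LYP/def2-SVP and B3LYP-D3(BJ)/def2-SVP this step's barrier moves by -9.2 kcal/mol: from 17.8 kcal/mol to 8.6 kcal/mol. That move has a median of -8.1 kcal/mol in its class (298 steps computed alike) and runs from -10.0 kcal/mol to -6.1 kcal/mol in eight of ten: this step lies inside that span. Add the class's median to a barrier at B3LYP/def2-SVP: in eight of ten or more of these steps the sum lay within 2.0 kcal/mol of the barrier at B3LYP-D3(BJ)/def2-SVP; on a next step of the class allow for as much. On this step itself 17.8 kcal/mol with the median added gives 9.7 kcal/mol, 1.1 kcal/mol from the 8.6 kcal/mol at B3LYP-D3(BJ)/def2-SVP: within that allowance.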